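`Fc1ccc([C:1]#[N+:8][N-:2][CH:9]=[CH2:5])cc1`

Which bonds have to be made and broken among C1, N8, N2, C9 and C5 in `Fc1ccc([C:1]#[N+:8][N-:2][CH:9]=[CH2:5])cc1>>Fc1ccc([C:1]2=[N:8][N:2]=[CH:9][CH2:5]2)cc1`?

The step drawn here, read from left to right, is a 1,5-electrocyclisation of an N-vinyl nitrile imine.

What are the two molecules? On the left stands an open chain of five atoms, running C1, N8, N2, C9, C5, and carrying a formal positive charge on N8 and a formal negative charge on N2. On the right stands an uncharged five-membered ring of three carbon atoms and two adjacent nitrogen atoms, with an aryl group on one ring carbon.

Which bond is new? C1-C5 forms, joining the two ends of the chain and closing the ring.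

Which bonds are gone? As drawn, no pair of bonded atoms comes apart, and the change lies in the multiple bonds. C1-N8 is triple on the left and double on the right. C9-C5 drops to a single bond. N2-C9 rises to a double bond.

What sits at the reacting atoms? C1 bears a para-fluorophenyl group and no hydrogen. C5 is a methylene end, with two hydrogens on both sides of the arrow. C9 bears one hydrogen.

The geometries, the harmonic frequencies and the energies all come from one level, B3LYP-D3(BJ)/def2-SVP in the gas phase; each reaction energy is the difference between the reactant and the product, each at its lowest located minimum: what the product side has, less what the reactant side has; in this class one molecule becomes another; each species counts as an ideal gas at 1 atm, 298.15 K. For this step the calculation gives a reaction energy of -38.5 kcal/mol in electronic energy and of -34.6 kcal/mol in free energy: its correction is +3.9 kcal/mol. Zero-point energy and thermal enthalpy give +0.5 kcal/mol of the correction, the entropy term +3.4 kcal/mol. Over 14,077 computed steps of every class in which one molecule becomes another (up to 26 non-hydrogen atoms), the corrections have their median at 0.0 kcal/mol; -1.7 kcal/mol to +2.8 kcal/mol holds four in five; for any such step of a class not counted here the electronic reaction energy stands as the estimate; margin 2.8 kcal/mol. Narrowed to this class (133 counted steps) the median correction is +3.5 kcal/mol and four in five fall between +2.4 kcal/mol and +4.0 kcal/mol; the step told here stands inside that range. On a further step of the class the estimate of the reaction energy in free energy is its electronic reaction energy plus 3.5 kcal/mol, give or take 1.1 kcal/mol (how far that range reaches from its median); the margins told here describe the correction's spread, not the reaction energy's accuracy. This step by the coarser rule: -38.5 kcal/mol unchanged, against -34.6 kcal/mol from the calculation, a gap of 3.9 kcal/mol, outside that rule's margin of 2.8 kcal/mol. The class's rule, worked likewise: -38.5 kcal/mol plus 3.5 kcal/mol gives -35.0 kcal/mol, 0.4 kcal/mol from the computed -34.6 kcal/mol, inside the class's margin of 1.1 kcal/mol; the nearer estimate is the class's. B3LYP-D3(BJ)/def2-SVP puts this step's electronic reaction energy too high: on the same geometries ωB97M-V/def2-TZVP gives -50.4 kcal/mol.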